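I begin with what is drawn. The hydroxy member is `C/[N:7]=[C:5](C)\[C:6](O)=[CH:9]\O`, the amino member `C/[N:7]=[C:5](C)\[C:6](N)=[CH:9]\O`. Both hold the same chain of four reacting atoms: N7, C5, C6, C9. N7 bears a methyl group. C5 bears a methyl group too. C9 bears a hydroxy group and a hydrogen. C6 is the position that varies: a hydroxy group in one member, an amino group in the other.

Where does C6 sit? The new bond is C9-N7, which forms between the two outer atoms of the chain. C6 is bonded to C9, next to an atom that takes on a new bond, and it takes on none itself. In the drawn product, `C[N:7]1[C:5](C)=[C:6](O)[C@@H:9]1O`, C6-C9 drops to a single bond, C6-C5 rises to a double bond, and C5-N7 drops to a single bond. The reacting atoms form a ring of four atoms at the transition state. I commit to that reading and go on.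

What would one say from the structures alone? The forecaster reasoned that the group on C6 pushes electron density onto C9. It expected the forming bond to draw on that density, and it expected the stronger donor to help the closing geometry. The forecaster judged the amino group to be the stronger donor of the two. It also thought, mistakenly, that the hydroxy group on C6 could tie up the lone pair of N7 in the open form, and that this contact would be given up on closure; in the drawn Z imine that lone pair points away from C6 and its hydroxy group. The forecaster expected both effects to point toward the amino member as the one with the lower barrier.

I need energies now, and their convention: what follows is electronic energy at B3LYP-D3/TZVP in the gas phase wherever nothing else is named, with each barrier counted from the reactant as the data set optimised it on its own. The energies are the RGD1 data set's own, at B3LYP-D3/TZVP; the set assigned each saddle point to its reaction with a trained classifier and reports no path followed from any of them at a DFT level; bond orders and charges are ours, at B3LYP-D3(BJ)/def2-SVP on the data set's geometries. On which member it is: the blind forecast that the amino member would have the lower barrier does not hold: the barrier in electronic energy at B3LYP-D3/TZVP in the gas phase (above the reactant as the data set optimised it on its own) for the hydroxy member, 42.9 kcal/mol, is lower than that for the amino member, 45.2 kcal/mol. As to the size of the gap, the blind forecast of 3.0 kcal/mol for the gap by which the amino member would lie below the other, both barriers taken in electronic energy at B3LYP-D3/TZVP in the gas phase (above the reactant as the data set optimised it on its own), came out 5.3 kcal/mol too large. From one member to the other, the barrier in electronic energy at B3LYP-D3/TZVP in the gas phase (above the reactant as the data set optimised it on its own) of the hydroxy member lies 2.3 kcal/mol below that of the amino member.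

Next I look at each saddle point. One definition before that: by bond order is meant the Wiberg bond order in the IAO basis, at B3LYP-D3(BJ)/def2-SVP on the data set's geometries. The bond I ask about is C9-N7, with C9 beside the varied position. The calculation finds that the share of its change in bond order that C9-N7 has made at the transition state of the amino member, 49%, and that at the transition state of the hydroxy member, 51%, are about the same. On the place of the saddle point between the two sides: the transition state is central in both members. That leaves the product side of the two members, where the reaction energy in electronic energy at B3LYP-D3/TZVP in the gas phase (between the molecules of the two sides, each as the data set optimised it on its own) for the hydroxy member, 12.9 kcal/mol, is lower than that for the amino member, 14.4 kcal/mol.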